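`C[Si:1](C)(C)[C@H:6]1[CH:3]=[CH:4][C:5]([N+](=O)[O-])=[CH:7]1`

Start from the drawing: a trimethylsilyl group is on C6, a ring carbon that also bears one hydrogen, and a nitro group is on C5, with C7 as the one ring carbon between C5 and C6. The step as drawn: `C[Si:1](C)(C)[C@H:6]1[CH:3]=[CH:4][C:5]([N+](=O)[O-])=[CH:7]1>>C[Si:1](C)(C)[C@@H:3]1[CH:6]=[CH:7][C:5]([N+](=O)[O-])=[CH:4]1`. The step drawn here, read from left to right, is a [1,5]-sigmatropic shift of a silyl group around a cyclopentadiene ring.

The ring has five carbons, and in the reactant it runs C6, C3, C4, C5, C7 and back to C6. C6 is the one saturated ring carbon: it bears Si1 and one hydrogen, and its ring neighbours are C3 and C7. The other four ring carbons carry two double bonds, C3-C4 and C5-C7, joined through the single bond C4-C5. C3, C4 and C7 each bear one hydrogen, and C5 bears the nitro group. The three methyl groups stay on Si1 and the nitro group stays on C5 across the step.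

Now the bonds. Si1-C6 breaks and Si1-C3 forms, and C3 is a ring neighbour of C6. In the ring, C3-C4 drops to a single bond, C5-C7 drops to a single bond, C4-C5 rises to a double bond and C6-C7 rises to a double bond. In the product, C3 is now the saturated ring carbon, bearing Si1 and one hydrogen; C6 now bears one hydrogen and has its double bond to C7; C5 keeps the nitro group and now has its double bond to C4.

Both barriers are electronic energies in the gas phase, counted from the reactant at its lowest located minimum, on geometries from B3LYP-D3(BJ)/def2-SVP. Between B3LYP-D3(BJ)/def2-SVP and ωB97M-V/def2-TZVP this step's barrier moves by -1.5 kcal/mol: from 13.7 kcal/mol to 12.2 kcal/mol. Over 212 steps of the class, computed alike, that change has a median of -1.7 kcal/mol; its middle eight tenths run from -2.6 kcal/mol to -1.3 kcal/mol: this step lies inside that span. What to allow for on a next step of this class computed alike: 0.9 kcal/mol around the barrier at B3LYP-D3(BJ)/def2-SVP with the class's median added, as in eight of ten or more of these steps. This step's own sum, 12.0 kcal/mol, misses its barrier at ωB97M-V/def2-TZVP by 0.2 kcal/mol: within the allowance.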